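Start with what is drawn. Here is the furan with its labels, `CS[c:7]1o[cH:6][cH:3][cH:1]1`: the methylthio group sits on C7, a carbon next to the ring oxygen, and C6, on the other side of that oxygen, carries only hydrogen. Now the aldehyde, `Clc1ccccc1[CH:5]=[O:4]`: C5 is the carbonyl carbon, O4 its oxygen, and the aryl ring hangs on C5. Put the two together and you get `CS[c:7]1o[cH:6][cH:3][cH:1]1.Clc1ccccc1[CH:5]=[O:4]>>CS[C@@:7]12O[C@@H:6]([CH:3]=[CH:1]1)[C@@H:5](c1ccccc1Cl)[O:4]2`.

Which bonds change? Two bonds form, C6-C5 and C7-O4. C5-O4 drops to a single bond. Inside the old furan ring, C3-C1 rises to a double bond, while C6-C3 and C1-C7 drop to single bonds.

What differs between the two members? Only the group on C5, an atom that takes on a new bond. One member has 2-chlorophenyl there, and the other has 3-fluorophenyl, from the aldehyde `O=Cc1cccc(F)c1`. The halogen itself stands further off, on the aryl ring.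

So what would you expect from the structures alone? The forecaster reasoned that anything making the carbonyl carbon more electrophilic should lower the barrier. It expected the meta fluorine to pull electron density through the bonds and activate the aldehyde moderately. The forecaster expected the ortho chlorine to pull comparably and to twist the aryl ring partly out of conjugation with the carbonyl, which would make it a better electrophile. It thought the chlorine could also make attractive contacts with the furan and the sulfur, and it judged the cost of the ortho position to be small. The forecaster concluded that the 2-chlorophenyl member would have the lower barrier, by a small but clear margin.

Energies are given in electronic energy at ωB97M-V/def2-TZVP//B3LYP-D3(BJ)/def2-SVP in the gas phase and a barrier is counted from the separated molecules, unless something else is named. The blind forecast that the 2-chlorophenyl member would have the lower barrier holds: the barrier in electronic energy above the separated molecules at ωB97M-V/def2-TZVP//B3LYP-D3(BJ)/def2-SVP in the gas phase for the 3-fluorophenyl member, 20.5 kcal/mol, is higher than that for the 2-chlorophenyl member, 18.1 kcal/mol. For the size of the gap, the blind forecast of 1.3 kcal/mol for the gap by which the 2-chlorophenyl member would lie below the other, both barriers taken in electronic energy above the separated molecules at ωB97M-V/def2-TZVP//B3LYP-D3(BJ)/def2-SVP in the gas phase, came out 1.1 kcal/mol too small, which counts as a hit. Read from member to member, the barrier in electronic energy above the separated molecules at ωB97M-V/def2-TZVP//B3LYP-D3(BJ)/def2-SVP in the gas phase of the 3-fluorophenyl member lies 2.4 kcal/mol above that of the 2-chlorophenyl member.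

Now you look inside each transition state. In each member the reacting atoms form a ring of six atoms, and the shape is endo. The bond orders are of Wiberg's kind, in the IAO basis, at B3LYP-D3(BJ)/def2-SVP. The varied group stands on C5. Take C6-C5, the forming bond on that atom, and set C7-O4 beside it. At the transition state of the 2-chlorophenyl member, C6-C5 is further along than C7-O4, and C6-C5 is further along than C7-O4 at the transition state of the 3-fluorophenyl member.

How long are these bonds, and how evenly do they change? The two members are about the same in the C6-C5 distance, the C7-O4 distance, the mean share of their change in bond order that the two forming bonds have made and the synchronicity, all at the transition state. And where on the path does the saddle point stand? The transition state is central in both members.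

Where does the step end? The reaction energy in electronic energy between the separate, relaxed molecules of the two sides at ωB97M-V/def2-TZVP//B3LYP-D3(BJ)/def2-SVP in the gas phase for the 3-fluorophenyl member, 2.5 kcal/mol, is higher than that for the 2-chlorophenyl member, 0.2 kcal/mol.

And the barriers at the level of the geometries? The barrier in electronic energy above the separated molecules at B3LYP-D3(BJ)/def2-SVP in the gas phase for the 3-fluorophenyl member, 19.4 kcal/mol, is higher than that for the 2-chlorophenyl member, 16.7 kcal/mol.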